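`C[Si](C)(C)/[CH:3]=[CH:2]/[CH2:6][B:8](Cl)Cl>>C[Si](C)(C)[C@H:3]([CH:2]=[CH2:6])[B:8](Cl)Cl`

`CC(C)(C)O/[CH:3]=[CH:2]/[CH2:6][B:8](Cl)Cl>>CC(C)(C)O[C@H:3]([CH:2]=[CH2:6])[B:8](Cl)Cl`

Taken from left to right as drawn, the one reaction is a 1,3-borotropic shift of an allylboron compound and so is the other.

The single change between the two structures is the group on C3: the trimethylsilyl member has a trimethylsilyl group there, bonded through silicon, and the tert-butoxy member has a tert-butoxy group, bonded through oxygen. On the left-hand side of each reaction stands an alkene with C3 doubly bonded to C2; C2 carries the methylene carbon C6, and C6 carries the boron atom B8 with its two chlorines. On the right-hand side stands an isomer of that molecule, in which B8 is bonded to C3, and C2 and C6 make up a terminal vinyl group. The same bonds change in both members. B8-C3 forms and B8-C6 breaks; C2-C3 drops to a single bond, and C6-C2 rises to a double bond. The varied group stands directly on C3, one of the atoms whose bonds change, on both sides. On the left-hand side, C3 is an alkene carbon and B8 lies further off, beyond C2 and C6. On the right-hand side, C3 holds the varied group and B8 on the same carbon, beside the vinyl group.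

The level B3LYP-D3(BJ)/def2-SVP and electronic energy are common to the four reaction energies; two reaction energies within 1.0 kcal/mol of each other are too close to call; otherwise the more negative one is named as the lower; the same structures, those optimised in the gas phase, are used in both media; a reaction energy is, for both members, the difference between the reactant and the product, each at its lowest located minimum, left-hand side subtracted from right-hand side.

Taken in the gas phase, the reaction energy is -5.6 kcal/mol in the trimethylsilyl member's case and 8.5 kcal/mol in the tert-butoxy member's: a difference of 14.1 kcal/mol, and the trimethylsilyl member lies lower.

The trimethylsilyl member's reaction energy in a conductor-like polarizable continuum model of toluene amounts to -5.8 kcal/mol, the tert-butoxy member's to 8.6 kcal/mol: the trimethylsilyl member is lower in reaction energy by 14.4 kcal/mol.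

Subtracting the trimethylsilyl member's reaction energy from the tert-butoxy member's gives the energy of a formal exchange: the tert-butoxy member's reaction forwards, the trimethylsilyl member's backwards.

The trimethylsilyl member's reaction energy shifts by -0.2 kcal/mol between the gas phase and the conductor-like model of toluene; the tert-butoxy member's shifts by +0.1 kcal/mol: the difference goes from +14.1 kcal/mol to +14.4 kcal/mol, a change of 0.3 kcal/mol.

Within the class (88 counted pairs from 89 reactions), signs aside, the median is 0.2 kcal/mol for a reaction energy's shift and 0.2 kcal/mol for a difference's change, and 0.4 kcal/mol bounds the change in eight pairs out of ten; a lower member can be named in the gas phase in 69 pairs: in the conductor-like model of toluene the same member is lower in 69, the other in none, and the call is too close in none; this pair is part of that count.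

If the pair is a new one of this class, no correction is applied: the difference in the gas phase is taken over in the conductor-like model of toluene, and eight times out of ten that misses by 0.4 kcal/mol or less; the lower member stays the lower in 69 of 69 pairs that can be ranked; in this class one reaction energy alone shifts no more than a difference changes: 0.2 kcal/mol against 0.2 kcal/mol in the median; agreement between the two settings is counted; the accuracy of the continuum model is a separate matter.

The rule, applied to this pair, misses by 0.3 kcal/mol, within the 0.4 kcal/mol allowed; and the trimethylsilyl member keeps the lower reaction energy from the gas phase to the conductor-like model of toluene.

How often such an estimate holds was counted on some computed cases of the class; for further cases it may hold less often.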